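`CC[C:4](=[O:8])/[CH:9]=[C:3](/C)[O:2][SiH:5](C)C`

A: O8-Si5 has to form and O2-Si5 has to break in this step: `CC[C:4](=[O:8])/[CH:9]=[C:3](/C)[O:2][SiH:5](C)C>>CC/[C:4]([O:8][SiH:5](C)C)=[CH:9]/[C:3](C)=[O:2]`.

B: So the silicon changes oxygen. What does it carry along?

A: One hydrogen and two methyl groups, all three on Si5 on both sides of the arrow. Nothing else leaves or arrives, and reactant and product are isomers.

B: Walk me along the chain that links the two oxygens.

A: O2 is bonded to C3, and C3 carries a methyl group and is doubly bonded to C9. C9 bears one hydrogen and is singly bonded to C4. C4 carries an ethyl group and is doubly bonded to O8, the carbonyl oxygen.

B: So three carbons stand between the two oxygens. What has to happen to that chain when the silicon crosses?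

A: Both double bonds change place. C4-C9 rises to a double bond and C9-C3 drops to a single bond. C3-O2 rises to a double bond and O8-C4 drops to a single bond.

B: What does the product look like, then?

A: The carbonyl group now stands at C3, with O2 as its oxygen. C4 holds O8, and O8 holds the silicon. The two ends of the chain differ by one carbon: an ethyl group on C4, a methyl group on C3.

B: Does any carbon-carbon bond break?

A: None does. C4-C9 and C9-C3 are both still there in the product, with their drawn orders swapped.

B: The silicon has to get from O2 to O8 along that chain. How high is the barrier to the transfer?

A: No structure was relaxed in a solvent: each number there rests on single points at the gas-phase geometries and is set against the gas phase; energies are electronic, at B3LYP-D3(BJ)/def2-SVP, the barrier counted from the minimum at the reactant end of the path; 0.5 kcal/mol or less counts as about the same. In the calculation, the transfer of Si5 from O2 to O8 has a barrier of 7.0 kcal/mol in the gas phase.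

B: Acetonitrile lowers the barrier by 0.7 kcal/mol in the conductor-like model and lowers it by 1.0 kcal/mol in SMD.

A: Toluene lowers the barrier by 0.4 kcal/mol in the conductor-like model and lowers it by 0.4 kcal/mol in SMD: both count as about the same as in the gas phase.

B: Acetonitrile and toluene leave the barrier about where the other does, 0.3 kcal/mol apart, both in the conductor-like model.

A: By charge is meant the IAO charge.

B: The labelled atoms are the silicon Si5, the oxygens O2 and O8, and the carbons C3, C9 and C4 of the chain that links them, and at these atoms O8-Si5 forms, O2-Si5 breaks, C4-C9 rises to a double bond, C3-O2 rises to a double bond, O8-C4 drops to a single bond and C9-C3 drops to a single bond.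

A: Signs aside, the labelled atoms bear about as much charge at the transition state as at the reactant end of the path. Of every 100 steps computed alike whose labelled atoms bear about as much charge, signs aside, at the transition state, acetonitrile in the conductor-like model lowers the barrier in 48, leaves it about the same in 35 and raises it in 17: this step is one of the 48 with the lower barrier; in SMD acetonitrile lowers this step's barrier.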